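What can be read off the drawing before any energy is known? In `C1CC([CH2:3]/[CH:8]=[CH:2]\[CH:5]=[CH2:7])C1` a cyclobutyl ring sits on C3, a saturated carbon that also carries H3. C3 is joined to C8, and the chain runs on through C2 and C5 to the methylene end C7. In `C1CC(/[CH:3]=[CH:8]\[CH:2]=[CH:5]/[CH3:7])C1` the former H3 stands on C7, which has become a methyl group. The H3-C3 bond breaks and the H3-C7 bond forms. C3-C8 rises to a double bond and C8-C2 drops to a single bond. C2-C5 rises to a double bond and C5-C7 drops to a single bond.

How high should the climb be? The forecaster reasoned that a bond from carbon to hydrogen would have to be stretched a good way while its successor was still unmade. It thought that the cyclobutyl group would weaken the breaking bond slightly, and that this should trim the barrier somewhat against an unsubstituted chain. For the reaction energy, the forecaster argued that turning a terminal alkene into an internal one should pay. It expected a second cis arrangement in the product to take part of that back, so that the net result should be mildly negative.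

Which number is meant by the barrier has to be fixed next: what follows is electronic energy at ωB97M-V/def2-TZVP on geometries from B3LYP-D3(BJ)/def2-SVP in the gas phase wherever nothing else is named, with each barrier counted from the reactant at its lowest located minimum. For this hydrogen shift the calculation finds a barrier of 39.9 kcal/mol in electronic energy above the reactant at its lowest located minimum at ωB97M-V/def2-TZVP//B3LYP-D3(BJ)/def2-SVP in the gas phase. The blind forecast of 35.0 kcal/mol for the barrier in electronic energy above the reactant at its lowest located minimum at ωB97M-V/def2-TZVP//B3LYP-D3(BJ)/def2-SVP in the gas phase was 4.9 kcal/mol too low. Across the step as a whole, the blind forecast of -2.0 kcal/mol for the reaction energy in electronic energy between the separate, relaxed molecules of the two sides at ωB97M-V/def2-TZVP//B3LYP-D3(BJ)/def2-SVP in the gas phase was 0.8 kcal/mol too low, which counts as a hit.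

What does the kind of energy do to the same saddle point? With the vibrations' ground level counted in, going from electronic energy to electronic energy with zero-point energy at B3LYP-D3(BJ)/def2-SVP in the gas phase lowers the barrier, counted from the reactant at its lowest located minimum, by 2.8 kcal/mol. One kind further, going from electronic energy to enthalpy at B3LYP-D3(BJ)/def2-SVP in the gas phase lowers the barrier, counted from the reactant at its lowest located minimum, by 3.6 kcal/mol. With entropy included, going from electronic energy to free energy (harmonic, 1 atm) at B3LYP-D3(BJ)/def2-SVP in the gas phase lowers the barrier, counted from the reactant at its lowest located minimum, by 1.3 kcal/mol.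

How are the softest vibrations to be handled? In the treatment after Grimme each vibration's entropy lies between that of a harmonic oscillator and that of a free rotor, closer to the rotor the softer the vibration, while zero-point energy and enthalpy stay harmonic. Handled that way, going from electronic energy to free energy (low modes after Grimme, 1 atm) at B3LYP-D3(BJ)/def2-SVP in the gas phase lowers the barrier, counted from the reactant at its lowest located minimum, by 1.8 kcal/mol.

What do other levels say of the same geometries? Set side by side, on the geometries optimised at B3LYP-D3(BJ)/def2-SVP, the saddle point's and those of the minima on both sides, the barrier in electronic energy above the reactant at its lowest located minimum in the gas phase comes to 36.5 kcal/mol at B3LYP-D3(BJ)/def2-SVP, 37.6 kcal/mol at B3LYP-D3(BJ)/6-31G(d), 35.4 kcal/mol at PBE0-D3(BJ)/def2-TZVP, 38.4 kcal/mol at ωB97X-D/def2-SVP and 39.9 kcal/mol at ωB97M-V/def2-TZVP.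

Which figure remains once soft modes and standard state are both chosen? The saddle point then has a barrier of 38.1 kcal/mol in free energy (low modes after Grimme, 1 M) above the reactant at its lowest located minimum at ωB97M-V/def2-TZVP//B3LYP-D3(BJ)/def2-SVP in the gas phase.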